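Let us write the step on the board and look at what sits on each reacting atom: `CC[N+:9](=[CH2:4])[O-:2].FC(F)(F)[C:7]1=[CH:6]CCC1>>CC[N:9]1[CH2:4][C@:7]2(C(F)(F)F)CCC[C@@H:6]2[O:2]1`. On the left partner, N9 carries the positive charge, an ethyl group, the oxygen O2 with its negative charge, and a double bond to C4, a methylene end with nothing on it beyond its two hydrogens. On the right partner, C7 bears the trifluoromethyl group and its neighbour across the double bond, C6, bears one hydrogen; both belong to a ring of five carbons. The two ends of that double bond differ, then: one carbon has a substituent and no hydrogen, and the other has a hydrogen.

Now the bonds. Two new bonds must form, C4-C7 and O2-C6. C4-N9 drops to a single bond, and C7-C6 drops to a single bond.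

The step drawn here, read from left to right, is a 1,3-dipolar cycloaddition of a nitrone to an alkene. The ring that holds the reacting double bond sits under the dipole's middle atom, and the group on that ring's reacting carbon points away from that atom.

Two questions stand on the board. How high is the saddle point between these partners, and how far does that number differ from one level to the next? The saddle point and the minima on both sides are optimised at B3LYP-D3(BJ)/def2-SVP, and each other level we meet is a single point on those geometries.

The setting, unless another is named: electronic energy, B3LYP-D3(BJ)/def2-SVP, the gas phase, with a barrier measured from the separated molecules. We begin with the level of the optimisation, where the calculation gives a barrier of 6.2 kcal/mol above the separated molecules, in electronic energy at B3LYP-D3(BJ)/def2-SVP in the gas phase. For the step as a whole we note a -36.0 kcal/mol reaction energy between the separate, relaxed molecules of the two sides, in electronic energy at B3LYP-D3(BJ)/def2-SVP in the gas phase.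

Beside it we write B3LYP/def2-SVP, with the same basis set and the dispersion term left off. The saddle point now carries a barrier of 15.4 kcal/mol above the separated molecules, in electronic energy at B3LYP/def2-SVP//B3LYP-D3(BJ)/def2-SVP in the gas phase. The two sides of the step stand at a -28.0 kcal/mol reaction energy between the separate, relaxed molecules of the two sides, in electronic energy at B3LYP/def2-SVP//B3LYP-D3(BJ)/def2-SVP in the gas phase. At B3LYP-D3(BJ)/def2-SVP, in electronic energy, the D3(BJ) dispersion term lowers the barrier, counted from the separated molecules, by 9.2 kcal/mol.

Next come PBE0-D3(BJ)/def2-TZVP and M06-2X/def2-TZVP, which share a basis set. We take them one after the other. For the saddle point, the former yields a barrier of 11.3 kcal/mol above the separated molecules, in electronic energy at PBE0-D3(BJ)/def2-TZVP//B3LYP-D3(BJ)/def2-SVP in the gas phase. The step itself comes out at a -36.0 kcal/mol reaction energy between the separate, relaxed molecules of the two sides, in electronic energy at PBE0-D3(BJ)/def2-TZVP//B3LYP-D3(BJ)/def2-SVP in the gas phase. Going from B3LYP-D3(BJ)/def2-SVP to PBE0-D3(BJ)/def2-TZVP//B3LYP-D3(BJ)/def2-SVP, in electronic energy in the gas phase, raises the barrier, counted from the separated molecules, by 5.1 kcal/mol.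

The second of the pair brings a barrier of 14.2 kcal/mol above the separated molecules, in electronic energy at M06-2X/def2-TZVP//B3LYP-D3(BJ)/def2-SVP in the gas phase. On the product side we write a -37.7 kcal/mol reaction energy between the separate, relaxed molecules of the two sides, in electronic energy at M06-2X/def2-TZVP//B3LYP-D3(BJ)/def2-SVP in the gas phase. Going from B3LYP-D3(BJ)/def2-SVP to M06-2X/def2-TZVP//B3LYP-D3(BJ)/def2-SVP, in electronic energy in the gas phase, raises the barrier, counted from the separated molecules, by 8.0 kcal/mol.

The last name on the board brings a barrier of 12.6 kcal/mol above the separated molecules, in electronic energy at ωB97X-D/6-311+G(d,p)//B3LYP-D3(BJ)/def2-SVP in the gas phase. Its entry for the step is a -36.8 kcal/mol reaction energy between the separate, relaxed molecules of the two sides, in electronic energy at ωB97X-D/6-311+G(d,p)//B3LYP-D3(BJ)/def2-SVP in the gas phase. Going from B3LYP-D3(BJ)/def2-SVP to ωB97X-D/6-311+G(d,p)//B3LYP-D3(BJ)/def2-SVP, in electronic energy in the gas phase, raises the barrier, counted from the separated molecules, by 6.4 kcal/mol.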